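At the reactant end of the path stand two molecules. One is `OC1[O:8][CH:5]1[OH:9]`, a three-membered ring of O8, C5 and a second carbon, with a hydroxy group on each of the two carbons. The hydroxy group on C5 is O9-H9. The other molecule is propene, `C[CH:7]=[CH2:1]`, whose double bond joins C7, the carbon that carries the methyl group, to the methylene end C1.

At the product end stands `C[CH:7]([O:8]C(O)[CH:5]=[O:9])[CH3:1]`. There C7 carries O8, C1 carries the former H9 as part of a new methyl group, and C5 is the carbon of an aldehyde group with O9 as its oxygen. O8 stays on the other ring carbon, which also stays bound to C5 and keeps its hydroxy group, so only the link between O8 and C5 opens the ring.

Two bonds form, C1-H9 and C7-O8. Two bonds break, O9-H9 and C5-O8. C5-O9 rises to a double bond, and C7-C1 drops to a single bond. At the transition state the reacting atoms form a ring of six atoms: C1, H9, O9, C5, O8 and C7. A bond's progress can be followed in its length and its bond order, and the bond orders are of Wiberg's kind, in the IAO basis.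

What do the bonds that form and break look like some way into the stretch in which they change? A word on the energies comes with the answer: unless something else is named, an energy here is an electronic energy at B3LYP-D3(BJ)/def2-SVP in the gas phase, and a barrier is counted from the complex of the two partners. The atoms to look at are H9, between O9 and C1, and O8, between C5 and C7. 24% into the stretch of the path in which the bonds change, the electronic energy at B3LYP-D3(BJ)/def2-SVP in the gas phase stands at 30.4 kcal/mol above the complex of the two partners; C1-H9 is 1.60 Å long (bond order 0.17), C7-O8 is 2.40 Å long (0.07), O9-H9 is 1.02 Å long (0.65), C5-O8 is 1.85 Å long (0.63).

Where on the path does the transition state lie? The transition state comes at 34% of the stretch of the path in which the bonds change. In the calculation, judged by how far the bond changes have come, the transition state is central.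

How high does that saddle point stand? The calculation puts it at a 37.7 kcal/mol barrier in electronic energy above the complex of the two partners at B3LYP-D3(BJ)/def2-SVP in the gas phase. Right beside it stands a 44.9 kcal/mol barrier in electronic energy above the complex of the two partners at ωB97M-V/def2-TZVP//B3LYP-D3(BJ)/def2-SVP in the gas phase.

Do the bonds change together or one after the other? The new bond C7-O8 serves as the yardstick here, set against each of the other three. Along the path C7-O8 lags behind C1-H9. Along the path O9-H9 changes before C7-O8. Along the path C7-O8 lags behind C5-O8. As for stages, the path has a single stage.

Where do the bonds that form and break stand at the close of the stretch in which they change? The atoms to look at are again H9 and O8, each between its two neighbours. 99% into the stretch of the path in which the bonds change, the electronic energy at B3LYP-D3(BJ)/def2-SVP in the gas phase stands at 3.2 kcal/mol above the complex of the two partners; C1-H9 is 1.09 Å long (bond order 0.93), C7-O8 is 1.62 Å long (0.84), O9-H9 is 1.95 Å long (0.03), C5-O8 is 2.23 Å long (0.09). The point at 99% of that stretch is not the path's end: its energy stands 30.5 kcal/mol above the minimum at the product end of the path. The calculation gives a reaction energy in electronic energy between the minima at the two ends of the path at B3LYP-D3(BJ)/def2-SVP in the gas phase that comes to -27.3 kcal/mol.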